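`N#CC[N:4]=[N+:8]=[N-:7].COC(=O)C[C:2]#[CH:9]>>COC(=O)C[c:2]1[n:7][n:8][n:4](CC#N)[cH:9]1`

`C=CC[N:4]=[N+:8]=[N-:7].COC(=O)C[C:2]#[CH:9]>>C=CC[n:4]1[n:8][n:7][c:2](CC(=O)OC)[cH:9]1`

The pair shown is made of two reactions of a single class: each time, from left to right as drawn, a 1,3-dipolar cycloaddition of an azide to an alkyne.

The single change between the two drawings is the group on N4: the cyanomethyl member carries a cyanomethyl group there, the allyl member an allyl group. On the left-hand side of each reaction stand two separate molecules, an azide and an alkyne. The alkyne is one and the same molecule in both members; its triple bond lies between C2 and C9, and C9 is the end that bears hydrogen. The azide is a chain of three nitrogen atoms, N4, N8 and N7, with the changed group on N4 and with N7 at the open end. On the right-hand side stands one molecule. It contains a five-membered ring of three nitrogen atoms and two carbon atoms. In both members two bonds are new: N4-C9 forms and N7-C2 forms, and these close the ring, which runs N4, N8, N7, C2, C9. No pair of bonded atoms is parted: N8-N7 and C9-C2 are both present on the right as ring bonds. The changed group sits directly on N4, one of the atoms whose bonds change, on both sides. Its methylene carbon, bound to N4, bears the cyano group in the cyanomethyl member and a carbon-carbon double bond in the allyl member.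

One definition serves both members: right-hand side less left-hand side, taken between the separate, relaxed molecules of the two sides; the four numbers rest on the structures optimised at B3LYP-D3(BJ)/def2-SVP; the reaction energies compared are electronic ones, for the gas phase; reaction energies are ranked with their signs, the more negative being the lower, and not ranked at 1.0 kcal/mol or less apart.

At B3LYP-D3(BJ)/def2-SVP the cyanomethyl member shows a reaction energy of -77.5 kcal/mol, the allyl member one of -78.3 kcal/mol; the two differ by 0.8 kcal/mol: too close to call.

At ωB97M-V/def2-TZVP the reaction energy of the cyanomethyl member is -76.7 kcal/mol and that of the allyl member -78.0 kcal/mol, so that the allyl member lies 1.3 kcal/mol lower.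

The difference, the allyl member's reaction energy less the cyanomethyl member's, is what a formal exchange would cost or give: the allyl member's reaction forwards together with the cyanomethyl member's backwards.

The cyanomethyl member's reaction energy shifts by +0.8 kcal/mol between B3LYP-D3(BJ)/def2-SVP and ωB97M-V/def2-TZVP; the allyl member's shifts by +0.3 kcal/mol; the difference was -0.8 kcal/mol and becomes -1.3 kcal/mol: a change of 0.5 kcal/mol.

From 327 reactions of this class 420 pairs were formed and counted: a pair's difference changes by a median of 0.4 kcal/mol, against 0.6 kcal/mol for a reaction energy alone, both as sizes; in eight pairs out of ten the change is 0.8 kcal/mol or less; of 264 pairs with a lower member at B3LYP-D3(BJ)/def2-SVP, that member is still the lower at ωB97M-V/def2-TZVP in 237, the other one in none, and the call is too close in 27; this pair is one of the pairs counted for the class.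

On a further pair from this class, estimate the difference at ωB97M-V/def2-TZVP by the one at B3LYP-D3(BJ)/def2-SVP; eight times out of ten the two lie within 0.8 kcal/mol; of the 264 ranked pairs the ranking survives in 237; a difference changes by 0.4 kcal/mol in the median, a reaction energy on its own shifts by 0.6 kcal/mol: more, though not twice as much; what is measured is the change of level, not the error of either level.

For this pair the rule is off by 0.5 kcal/mol, a miss within the 0.8 kcal/mol that covers eight pairs in ten; no ranking can be given at B3LYP-D3(BJ)/def2-SVP; at ωB97M-V/def2-TZVP the allyl member is the lower.

How often such an estimate holds was counted on some computed cases of the class; for further cases it may hold less often.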